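`O=[S@:6]1[CH2:7][CH:9]=[CH:2][C@H:1](c2cccc(Cl)c2)[O:4]1>>O=[S:6]=[O:4].Clc1cccc(/[CH:1]=[CH:2]/[CH:9]=[CH2:7])c1`

`O=[N+]([O-])c1cccc([C@H:1]2[CH:2]=[CH:9][CH2:7][S@:6](=O)[O:4]2)c1>>O=[N+]([O-])c1cccc(/[CH:1]=[CH:2]/[CH:9]=[CH2:7])c1.O=[S:6]=[O:4]`

The two reactions drawn here belong to one class: read from left to right, each is a retro-hetero-Diels-Alder loss of sulfur dioxide from a sultine to a diene.

The single change between the two structures lies on the aromatic ring: the 3-chlorophenyl member has a chlorine atom at the meta position of that ring, and the 3-nitrophenyl member has a nitro group at the same position. Each sultine is a ring of six atoms, running O4, S6, C7, C9, C2, C1 and back to O4. S6 carries a further oxygen atom outside the ring. C7 is a methylene carbon, C9 and C2 share the double bond of the ring, and C1 is bonded to O4, to one hydrogen and to the aryl group.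

In both reactions two bonds break, C7-S6 and C1-O4, and no bond forms between atoms that were apart. C7-C9 rises to a double bond, and C2-C1 rises to a double bond. C9-C2 drops to a single bond. O4-S6 rises to a double bond.

The aryl group stands on C1, an atom at which a bond breaks. The changed group stands further off: three carbons of the aromatic ring lie between it and C1.

The products are sulfur dioxide, built from S6, O4 and the oxygen outside the ring, and a diene running C1, C2, C9, C7. That diene has the aryl group on C1, a methylene end at C7, and a trans double bond between C1 and C2.

Gaps of 1.0 kcal/mol or less are left uncalled; a barrier means, for both members, the height above the reactant at its lowest located minimum; the geometries come from B3LYP-D3(BJ)/def2-SVP for both kinds of energy, the harmonic frequencies from the same level; the barriers are told at B3LYP-D3(BJ)/def2-SVP, in the gas phase, all of them; 298.15 K and 1 atm, ideal gas, are the conditions of the free energies.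

The barriers in electronic energy are 15.8 kcal/mol for the 3-chlorophenyl member and 15.9 kcal/mol for the 3-nitrophenyl member: 0.1 kcal/mol apart, and so too close to call.

In free energy one finds a barrier of 14.0 kcal/mol for the 3-chlorophenyl member and of 15.1 kcal/mol for the 3-nitrophenyl member: the two lie 1.1 kcal/mol apart, and the 3-chlorophenyl member has the lower barrier.

The 3-chlorophenyl member's barrier moves by -1.8 kcal/mol from electronic energy to free energy, the 3-nitrophenyl member's by -0.8 kcal/mol; with its sign, as the 3-nitrophenyl member's barrier less the 3-chlorophenyl member's, the gap reads +0.1 kcal/mol and then +1.1 kcal/mol: a move of 1.0 kcal/mol.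

Taking the counted pairs of the class together, 240 pairs of 221 reactions, a barrier's move has a median size of 2.0 kcal/mol, a gap's move one of 0.3 kcal/mol, and eight of ten gaps move by no more than 0.6 kcal/mol; where the gap is called in electronic energy, in 117 pairs, the order holds in free energy in 109, turns in none and is too close to call in 8; the count holds this pair too.

Turning to a further pair of the class, the gap in electronic energy carries over to free energy as it is, within 0.6 kcal/mol in eight cases of ten; a single barrier is another matter: its median move, 2.0 kcal/mol, is at least twice the gap's, 0.3 kcal/mol; the 0.6 kcal/mol comes from the spread of the gaps' moves and holds nothing of the error of the harmonic treatment.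

This pair's own move of the gap, 1.0 kcal/mol, lies beyond the 0.6 kcal/mol of eight in ten; in electronic energy the two are too close to call; in free energy the 3-chlorophenyl member has the lower barrier.

How often such an estimate holds was counted on some computed cases of the class; for further cases it may hold less often.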